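`Cc1ccc([C:10](=[CH:8]/[CH:1]=[CH2:2])/[CH:11]=[CH:5]\[CH3:4])cc1`

Which carbon receives the methyl hydrogen H4 of `C=C/C=C(\C=C/C)c1ccc(C)cc1`, C8 or C2, and how high is the barrier to each shift?

C10 carries the para-tolyl group and stands at the centre of the chain: it is doubly bonded to C8 and singly bonded to C11. C8 bears a vinyl group made of C1 and C2, with C2 as its methylene end. C11 is doubly bonded to C5, and C5 carries the methyl carbon C4, which holds H4. The hydrogen thus sits at one end of the conjugated chain, the methylene end lies at the other, and the aryl-bearing C10 lies between them.

Both paths break H4-C4. In both, C4-C5 and C11-C10 each rise to a double bond, and C5-C11 and C10-C8 each drop to a single bond. The paths part at the carbon that takes the hydrogen.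

In the one-seven hydrogen shift to EZ-alkenes, `Cc1ccc([C:10](=[CH:8]/[CH:1]=[CH2:2])/[CH:11]=[CH:5]\[CH3:4])cc1>>Cc1ccc([C:10](/[CH:8]=[CH:1]\[CH3:2])=[CH:11]/[CH:5]=[CH2:4])cc1`, H4-C2 forms. C8-C1 rises to a double bond and C1-C2 drops to a single bond. C2 is now the methyl carbon and C4 the methylene end, and the product `C=C/C=C(\C=C/C)c1ccc(C)cc1` is written with the same structure as the reactant.

In the one-five hydrogen shift to E-alkene, `C=C/[CH:8]=[C:10](c1ccc(C)cc1)\[CH:11]=[CH:5]/[CH3:4]>>C=C[CH2:8]/[C:10](c1ccc(C)cc1)=[CH:11]\[CH:5]=[CH2:4]`, H4-C8 forms. C8 becomes a methylene carbon between C10 and the vinyl group. The product is `C=C/C=C(\CC=C)c1ccc(C)cc1`.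

The forecaster reasoned that a shift along the whole conjugated chain would spread the developing charge and radical character over that chain. It expected the aryl group on C10 to stabilize this array from the middle, probably mistakenly, since C10 is a nodal position, where an aryl group does little for a charge or radical. The forecaster thought that the one-seven product would carry almost no penalty because it would be essentially the same triene with swapped alkene geometries. The forecaster argued that the one-five product would break the conjugation and leave the vinyl group isolated from the aryl-bearing diene. That loss should raise the barrier of this path. The forecaster expected that the one-seven hydrogen shift would have the lower barrier. It also guessed a figure for the gap.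

Barriers are counted from the reactant at its lowest located minimum; unless something else is named they are given in electronic energy, in the gas phase, at ωB97M-V/def2-TZVP//B3LYP-D3(BJ)/def2-SVP.

The blind forecast that the one-seven hydrogen shift to EZ-alkenes path would have the lower barrier holds: the barrier in electronic energy above the reactant at its lowest located minimum at ωB97M-V/def2-TZVP//B3LYP-D3(BJ)/def2-SVP in the gas phase on the one-seven hydrogen shift to EZ-alkenes path, 27.2 kcal/mol, is lower than that on the one-five hydrogen shift to E-alkene path, 40.3 kcal/mol.

On the size of the gap, the blind forecast of 8.0 kcal/mol for the gap by which the one-seven hydrogen shift to EZ-alkenes path would lie below the other, both barriers taken in electronic energy above the reactant at its lowest located minimum at ωB97M-V/def2-TZVP//B3LYP-D3(BJ)/def2-SVP in the gas phase, came out 5.1 kcal/mol too small.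

Set side by side, the barrier in electronic energy above the reactant at its lowest located minimum at ωB97M-V/def2-TZVP//B3LYP-D3(BJ)/def2-SVP in the gas phase of the one-seven hydrogen shift to EZ-alkenes path lies 13.1 kcal/mol below that of the one-five hydrogen shift to E-alkene path, and the one-seven hydrogen shift to EZ-alkenes path is favoured over the one-five hydrogen shift to E-alkene path, of the paths computed.

Next come the saddle points themselves. Bond orders are Wiberg bond orders in the IAO basis, at B3LYP-D3(BJ)/def2-SVP.

The hydrogen stands between its two carbons, with H4-C2 at 1.38 Å and H4-C4 at 1.37 Å at the transition state of the one-seven hydrogen shift to EZ-alkenes path. At the transition state of the one-seven hydrogen shift to EZ-alkenes path, H4-C4 and H4-C2 are about equally far along.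

The other shift places the same hydrogen between C4 and C8, with H4-C8 at 1.46 Å and H4-C4 at 1.42 Å at the transition state of the one-five hydrogen shift to E-alkene path. At the transition state of the one-five hydrogen shift to E-alkene path, H4-C4 and H4-C8 are about equally far along.

Across the two saddle points, H4-C4 at the transition state of the one-seven hydrogen shift to EZ-alkenes path, 1.37 Å, is shorter than that bond at the transition state of the one-five hydrogen shift to E-alkene path, 1.42 Å.

How far has each shift come overall? The transition state is central in both paths, and the two paths are about the same in the mean share of their change in bond order that the two forming and breaking bonds have made and the synchronicity, all at the transition state.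

The energies of the two products remain. The reaction energy in electronic energy between the separate, relaxed molecules of the two sides at ωB97M-V/def2-TZVP//B3LYP-D3(BJ)/def2-SVP in the gas phase on the one-seven hydrogen shift to EZ-alkenes path, 0.0 kcal/mol, is lower than that on the one-five hydrogen shift to E-alkene path, 4.0 kcal/mol.

Last comes the method of the geometries themselves, where the barrier in electronic energy above the reactant at its lowest located minimum at B3LYP-D3(BJ)/def2-SVP in the gas phase on the one-seven hydrogen shift to EZ-alkenes path, 20.8 kcal/mol, is lower than that on the one-five hydrogen shift to E-alkene path, 37.4 kcal/mol.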